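How high is the barrier to turning this amide? Start with the drawing: `c1ccc(nc1)Sc1cn[c:5]([NH:1][C:4](C)=[O:2])[c:3](c1)Oc1c(nccc1)CC`. An acetyl group sits on N1, and N1 sits on C5 of a pyridine ring, between the ring nitrogen and C3. C3 carries an ether oxygen that leads to a second pyridine ring bearing an ethyl group, and a sulfur link on the first ring leads to a third pyridine ring. The moving part is C4-N1, the bond from the carbonyl carbon to the ring-bearing nitrogen. The step is a rotation about the carbon-nitrogen bond of an N-aryl amide. Keep your eye on C5 and H1 as the acetyl group swings. C5 and H1 trade places: C5 is on the side of O2 in the starting form, H1 in the final form. OrbMol v2 (a neural network potential) gave both energies and geometries.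

A forecaster was given a note on the starting form, the drawing and the kind of step, and no number. The forecaster reasoned that turning about C4-N1 broke the conjugation of the N1 lone pair with the carbonyl, and took an ordinary amide on a benzene ring as the yardstick. The electron-poor pyridine ring already drew on that lone pair, which pointed to a weaker amide link and a lower barrier. O2 also had to face either the ring nitrogen or the ether oxygen on C3, a repulsive contact that raised the starting form and lowered the barrier further. Against this, the forecaster weighed the hydrogen bond from H1 to the ether oxygen on C3, which stabilised the starting form and weakened during the turn. For the final form, the forecaster set the cost of the acetyl methyl pressing against the ring, which had to turn out of plane, against the relief from the repulsion around O2. At the saddle point, the forecaster pictured C4-N1 losing its partial double character and stretching.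

Now take the calculation in order. Gas-phase electronic energy is meant, measured from the first minimum. The path crosses an 8.0 kcal/mol barrier. One initial conformer lies behind the barrier. For the barrier the forecast stood at 15.0 kcal/mol, 7.0 kcal/mol too high. Only one of the two paths over the top was calculated. The second minimum sits 4.7 kcal/mol below the first. The same profile carries a barrier of 12.7 kcal/mol for the way back. On the end minus the start the forecaster said 2.5 kcal/mol, which is 7.2 kcal/mol too high.

Next, look at the bond itself. C4-N1 reads 1.46 Å at the top of the barrier, against 1.39 Å in the starting form and 1.39 Å in the final form. On the axis at the transition state the forecaster offered 1.44 Å, which is 0.02 Å too short. At the top of the barrier the angle sum at N1 comes to about 345°; it is 359° in the starting form and 360° in the final form. C4-O2 is 1.20 Å in the starting form, 1.20 Å at the top of the barrier and 1.21 Å in the final form. Then follow the atoms that swing. The torsion O2-C4-N1-H1 runs from about 165° in the starting form to 78° at the top of the barrier and to about 5° in the final form. The dihedral angle O2-C4-N1-C5 moves from about 0° through -59° at the top of the barrier to about 180°. At the top of the barrier C5 and H1 straddle the carbonyl plane and lean toward O2. The departure from flat about C5-N1 is about 20° in the starting form, about 25° at the top of the barrier and about 10° in the final form. The group joined through C5-N1 turns as well. OrbMol v2 imitates ωB97M-V with def2-TZVPD.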